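At first sight of the two structures the forecaster thought of a dipole adding across a triple bond. Which atoms are involved can be read from the drawings. Partner A is `C[N-:9][N+:5]#[C:6]c1ccc(OC)cc1`, which bears N5, C6 and N9, and partner B is `[CH:4]#[C:1]Br`, which bears C1 and C4.

In partner A as drawn, C6 carries the methoxyphenyl group and a triple bond to N5. N5 bears a formal positive charge and is bonded to N9, which bears a formal negative charge and the methyl group. In partner B, C1 and C4 share the triple bond, with bromine on C1 and hydrogen on C4. Two bonds form, C6-C4 and N9-C1. In the drawn product C6, N5, N9, C1 and C4 make up a five-membered ring.

Which of the two new bonds should run ahead? The forecaster reasoned that C6 would be strongly nucleophilic. It thought that the methoxyphenyl group would push further electron density into partner A. The main orbital contact was expected to be the filled orbital of partner A with the empty orbital of partner B. The forecaster argued that bromine on C1 would polarize the triple bond and that the larger coefficient of the empty orbital would sit on C4. The forecaster judged that a nitrogen-carbon bond at the end of a dipole would form late by its nature. The forecaster concluded that C6-C4 should be the shorter bond at the transition state and that N9-C1 should lag at a clearly longer distance.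

How far along the path should the transition state lie? The forecaster reasoned that closing the new ring would make the step fast and highly exothermic. An early transition state was expected, with both partners still largely intact.

How high should the climb be? The forecaster thought that an electron-rich partner A and a weakly activated partner B would be a mismatch that adds to the barrier. The forecaster also assumed that the chosen functional would place the barrier somewhat toward the upper range.

What do the two forming bonds measure in the optimised transition state? On the carbon side the structure has C6-C4 measuring 2.42 Å at the transition state. The forecast of 2.20 Å for C6-C4 was 0.22 Å too short.

What about the nitrogen side? There the structure has N9-C1 measuring 2.44 Å. The forecast of 2.50 Å for N9-C1 was 0.06 Å too long, which counts as a hit. For scale, the finished ring has C6-C4 measuring 1.42 Å at the product end of the path and N9-C1 measuring 1.36 Å.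

How far have the bonds come at the saddle point? By bond order is meant the Wiberg bond order in the IAO basis, by charge the IAO charge, at B3LYP-D3(BJ)/def2-SVP. The bond order of C6-C4 at the transition state, 0.19, and that of N9-C1, 0.17, are about the same. In terms of progress, C6-C4 stands at 14% of its change in bond order at the transition state, and N9-C1 stands at 13% of its change in bond order. The blind forecast that the transition state would be early holds: the transition state is early. Of the bonds already present, the saddle point has N5-N9 with a bond order of 1.48 at the transition state, C6-N5 with a bond order of 2.04 and C4-C1 with a bond order of 2.65.

Do the two new bonds keep pace along the whole path? The path has a single stage, and along the path C6-C4 and N9-C1 change together. At the saddle point, C6-C4 and N9-C1 are about equally far along at the transition state.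

Which pair of frontier orbitals lies closer? Partner A has the HOMO of partner A at -5.7 eV at B3LYP-D3(BJ)/def2-SVP and the LUMO of partner A at -1.1 eV at B3LYP-D3(BJ)/def2-SVP. Partner B has the HOMO of partner B at -7.4 eV at B3LYP-D3(BJ)/def2-SVP and the LUMO of partner B at 0.0 eV at B3LYP-D3(BJ)/def2-SVP. Across the two partners, the gap from the HOMO of partner A to the LUMO of partner B at B3LYP-D3(BJ)/def2-SVP, 5.7 eV, is smaller than the gap from the HOMO of partner B to the LUMO of partner A at B3LYP-D3(BJ)/def2-SVP, 6.3 eV.

Does charge pass between the partners on the way up? At the saddle point, partner A has given up 0.10 e of charge at the transition state, and partner B has taken up 0.10 e of charge at the transition state.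

That leaves the energies. What follows is electronic energy at ωB97M-V/def2-TZVP on geometries from B3LYP-D3(BJ)/def2-SVP in the gas phase wherever nothing else is named, with each barrier counted from the complex of the two partners. The step as a whole has a reaction energy in electronic energy between the minima at the two ends of the path at ωB97M-V/def2-TZVP//B3LYP-D3(BJ)/def2-SVP in the gas phase that comes to -115.4 kcal/mol. On the way to the ring stands a barrier of 9.2 kcal/mol in electronic energy above the complex of the two partners at ωB97M-V/def2-TZVP//B3LYP-D3(BJ)/def2-SVP in the gas phase. The blind forecast of 12.0 kcal/mol for the barrier in electronic energy above the complex of the two partners at ωB97M-V/def2-TZVP//B3LYP-D3(BJ)/def2-SVP in the gas phase was 2.8 kcal/mol too high.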